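Do the two new bonds of this ring grow at one pace? I start from the drawing: `FC(F)(F)[C:7]#[N+:5][O-:6].C/[N:9]=[CH:2]/CC(F)F>>C[N:9]1[C:7](C(F)(F)F)=[N:5][O:6][C@@H:2]1CC(F)F`. The step drawn here, read from left to right, is a 1,3-dipolar cycloaddition of a nitrile oxide to an imine. Partner A is `[O-:6][N+:5]#[C:7]C(F)(F)F`, which bears N5, O6 and C7, and partner B is `C/[N:9]=[CH:2]/CC(F)F`, which bears C2 and N9.

I read the structures atom by atom. In partner A, C7 carries the trifluoromethyl group and is drawn with a triple bond to N5, and N5 carries O6. In partner B, N9 carries a methyl group and a double bond to C2. C2 carries a hydrogen and a difluoroethyl group. Two bonds form: C7-N9 and O6-C2. N9-C2 drops to a single bond. C7-N5 is drawn triple on the left and double on the right. The product holds a ring of five atoms: N9, C7, N5, O6 and C2, with the methyl group on N9 and the trifluoromethyl group on C7.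

That leaves me with four questions. How far apart are the atoms at the saddle point? Which partner sends charge to the other? What does it cost to bend each partner into shape? How high is the climb, and where does it end?

I take the geometry now. The saddle point shows 1.94 Å for C7-N9 and 3.11 Å for O6-C2 at the transition state. The product end of the path has a C7-N9 distance of 1.38 Å at the product end of the path and an O6-C2 distance of 1.44 Å.

Next I want a measure of progress. Charges are IAO charges and bond orders are Wiberg bond orders in the IAO basis, at B3LYP-D3(BJ)/def2-SVP. C7-N9 has covered 32% of the way to its product bond order at the transition state. O6-C2 has covered 7% of the way to its product bond order. At the transition state, C7-N9 is further along than O6-C2. The transition state is early.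

What moves at this point? The optimised structure has a single imaginary frequency of 390i cm-1. Of the stretching of the two forming bonds in the imaginary mode, C7-N9 makes up 86%.

Now the charge. Partner B has given up 0.24 e of charge at the transition state. On the atom of partner B that attacks C7, I find -0.28 e on N9 at the reactant end of the path and -0.16 e on N9 at the transition state. The orbitals speak to the same question: the gap from the HOMO of partner A to the LUMO of partner B at B3LYP-D3(BJ)/def2-SVP, 7.9 eV, is larger than the gap from the HOMO of partner B to the LUMO of partner A at B3LYP-D3(BJ)/def2-SVP, 6.2 eV.

Energies come next. Unless something else is named, an energy here is an electronic energy at B3LYP-D3(BJ)/def2-TZVP on geometries from B3LYP-D3(BJ)/def2-SVP in the gas phase and a barrier is counted from the complex of the two partners. I begin with the price of bending. The electronic distortion energy of partner A at B3LYP-D3(BJ)/def2-SVP in the gas phase, 15.4 kcal/mol, is larger than that of partner B, 0.9 kcal/mol. Against that price stands an electronic interaction energy of -15.3 kcal/mol between the two distorted partners at the transition state at B3LYP-D3(BJ)/def2-SVP in the gas phase.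

How high is the climb? The calculation gives a 10.6 kcal/mol barrier at B3LYP-D3(BJ)/def2-TZVP//B3LYP-D3(BJ)/def2-SVP in the gas phase, in electronic energy, above the complex of the two partners.

Where does the step end? It ends with a reaction energy of -34.3 kcal/mol at B3LYP-D3(BJ)/def2-TZVP//B3LYP-D3(BJ)/def2-SVP in the gas phase, in electronic energy, between the minima at the two ends of the path. On the same geometries the more reliable ωB97M-V/def2-TZVP puts this step's reaction energy about 11 kcal/mol lower than B3LYP-D3(BJ)/def2-TZVP does, which would make it about -45 kcal/mol.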